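Exam question: for the step `C[CH2:9][OH:8].Clc1cccc(C[CH:5]=[O:6])c1>>C[CH:9]=[O:8].Clc1cccc(C[CH2:5][OH:6])c1`, how high is the barrier at each of several levels of theory when the structures stay those of a single optimisation?

Two bonds have to form, H9-C5 and H8-O6, and two have to break, H9-C9 and O8-H8. C9-O8 rises to a double bond and C5-O6 drops to a single bond. Read off the drawing, H9 passes from C9 of ethanol to C5, the carbonyl carbon of the other molecule, and H8 passes from O8 to O6. C9 thus ends with one hydrogen and C5 with two, while O8 ends with none and O6 carries one. The chlorine stands on a benzene ring, meta to the side chain, and that ring is joined to C5 through a methylene group. Each side of the arrow holds one alcohol and one carbonyl compound: ethanol and the aldehyde on the left, acetaldehyde and the new alcohol on the right. The step drawn here, read from left to right, is an uncatalysed transfer of two hydrogens from an alcohol to a carbonyl group.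

The saddle point and the minima on both sides were optimised at B3LYP-D3(BJ)/def2-SVP in gas phase. Each of the other levels is a single point on those same structures. Three questions are open. How high is the barrier at the level of the geometry? What does each other level do to that barrier, and in which direction? What becomes of the reaction energy between the two sides? What follows is electronic energy at B3LYP-D3(BJ)/def2-SVP in the gas phase, with each barrier counted from the separated molecules, wherever nothing else is named.

The shifts come before the barriers. For the change of basis set, going from B3LYP-D3(BJ)/def2-SVP to B3LYP-D3(BJ)/6-31G(d)//B3LYP-D3(BJ)/def2-SVP, in electronic energy in the gas phase, raises the barrier, counted from the separated molecules, by 3.4 kcal/mol. Staying on that basis set, going from B3LYP-D3(BJ)/def2-SVP to B3LYP/6-31G(d)//B3LYP-D3(BJ)/def2-SVP, in electronic energy in the gas phase, raises the barrier, counted from the separated molecules, by 9.6 kcal/mol. Still on that basis set, going from B3LYP-D3(BJ)/def2-SVP to M06-2X/6-31G(d)//B3LYP-D3(BJ)/def2-SVP, in electronic energy in the gas phase, raises the barrier, counted from the separated molecules, by 6.6 kcal/mol.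

Now the barriers themselves, in that same sequence of levels. The optimised saddle point has a barrier of 17.1 kcal/mol above the separated molecules, in electronic energy at B3LYP-D3(BJ)/def2-SVP in the gas phase. The first single point on it gives a barrier of 20.5 kcal/mol above the separated molecules, in electronic energy at B3LYP-D3(BJ)/6-31G(d)//B3LYP-D3(BJ)/def2-SVP in the gas phase. The second yields a barrier of 26.7 kcal/mol above the separated molecules, in electronic energy at B3LYP/6-31G(d)//B3LYP-D3(BJ)/def2-SVP in the gas phase. The third comes out at a barrier of 23.7 kcal/mol above the separated molecules, in electronic energy at M06-2X/6-31G(d)//B3LYP-D3(BJ)/def2-SVP in the gas phase.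

The last question concerns the two sides of the arrow, taken in the same sequence. The optimised structures have a -3.0 kcal/mol reaction energy between the separate, relaxed molecules of the two sides, in electronic energy at B3LYP-D3(BJ)/def2-SVP in the gas phase. The first single point on them gives a -2.8 kcal/mol reaction energy between the separate, relaxed molecules of the two sides, in electronic energy at B3LYP-D3(BJ)/6-31G(d)//B3LYP-D3(BJ)/def2-SVP in the gas phase. The second yields a -2.1 kcal/mol reaction energy between the separate, relaxed molecules of the two sides, in electronic energy at B3LYP/6-31G(d)//B3LYP-D3(BJ)/def2-SVP in the gas phase. The third comes out at a -3.1 kcal/mol reaction energy between the separate, relaxed molecules of the two sides, in electronic energy at M06-2X/6-31G(d)//B3LYP-D3(BJ)/def2-SVP in the gas phase.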